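What happens when this nitrile ylide meets the alkyne on the pyridine ring?

Let us take it slowly and start at the reactant end of the path, with the two molecules as drawn: `C[C:5]#[N+:7][CH2-:3].c1ccc([C:6]#[CH:4])nc1>>C[C:5]1=[N:7][CH2:3][CH:4]=[C:6]1c1ccccn1`. Everything we need for the moment can be read from that drawing. On the left, C3 is a methylene end with a formal negative charge. Its neighbour N7 carries the formal positive charge and belongs to a carbon-nitrogen triple bond, whose other atom, C5, bears a methyl group. In the alkyne, C6 bears the pyridine ring, attached through the ring carbon next to the ring nitrogen, and C4 is the terminal carbon with its hydrogen.

The step drawn here, read from left to right, is a 1,3-dipolar cycloaddition of a nitrile ylide to an alkyne.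

Now compare the right side. Two bonds form: C5-C6 and C3-C4. C6-C4 starts as a triple bond and drops to a double bond. The carbon-nitrogen triple bond of the left side is drawn double on the right, and the formal charges are gone. The methyl group remains on C5, and the pyridine ring remains on C6. The molecule on the right has a new ring of five atoms, with one nitrogen in it.

To follow the path we need two conventions. For the energies, unless the sentence names something else, read every energy as electronic energy at B3LYP-D3(BJ)/def2-SVP in the gas phase and every barrier as measured from the complex of the two partners. For the bonds, by bond order is meant the Wiberg bond order in the IAO basis, by charge the IAO charge.

Look now at the pairs C5 and C6, C3 and C4. In the calculation, 25% into the stretch of the path in which the bonds change, the electronic energy at B3LYP-D3(BJ)/def2-SVP in the gas phase stands at 8.1 kcal/mol above the complex of the two partners; C5-C6 is 2.53 Å long (bond order 0.13), C3-C4 is 2.59 Å long (0.17).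

Where does the transition state lie? The transition state is reached at 29% of the stretch of the path in which the bonds change.

How far have the forming bonds come in bond order at that point? At the transition state the two forming bonds stand, on average, at 17% of their change in bond order; under 40% counts as early and over 60% as late, so it is early; the per cent of the stretch measures something else, the place on the way.

How high does the path go? The calculation gives a barrier of 8.2 kcal/mol in electronic energy above the complex of the two partners at B3LYP-D3(BJ)/def2-SVP in the gas phase. Right beside it stands a barrier of 9.4 kcal/mol in electronic energy above the complex of the two partners at ωB97M-V/def2-TZVP//B3LYP-D3(BJ)/def2-SVP in the gas phase.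

Along the path the bonds change in one stage.

Return now to the atoms C5 and C6, and to C3 and C4. In the computed path, 76% into the stretch of the path in which the bonds change, the electronic energy at B3LYP-D3(BJ)/def2-SVP in the gas phase stands at 35.2 kcal/mol below the complex of the two partners; C5-C6 is 1.96 Å long (bond order 0.75), C3-C4 is 1.83 Å long (0.86).

The point at 76% of that stretch is not the path's end: its energy stands 54.5 kcal/mol above the minimum at the product end of the path. The step has a reaction energy that comes to -89.7 kcal/mol in electronic energy between the minima at the two ends of the path at B3LYP-D3(BJ)/def2-SVP in the gas phase.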